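One bond has to be made and one broken in `C[C:7]([O:1][CH2:4][C:5](c1cccc([N+](=O)[O-])c1)=[CH2:2])=[S:6]>>C[C:7](=[O:1])[S:6][CH2:2][C:5](c1cccc([N+](=O)[O-])c1)=[CH2:4]`. S6-C2 forms. O1-C4 breaks. The step drawn here, read from left to right, is a concerted [3,3] rearrangement of an O-allylic thiono compound to the S-allylic thiolo compound. The reactant is built from two chains of three atoms, joined by O1-C4. One chain runs O1, C7, S6: C7 is singly bonded to O1 and doubly bonded to S6, and it carries a methyl group. The other chain runs C4, C5, C2: C4 is a methylene carbon bonded to O1 and C5, C5 is doubly bonded to C2, and C2 is a terminal methylene carbon. C5, the middle atom of this chain, bears a benzene ring, and that ring carries a nitro group meta to C5. The hydrogens on C4 and C2 are the sole substituents at those two carbons, apart from the bonds of the chains themselves. The free ends of the chains, S6 and C2, are the two atoms of the new bond.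

The bonds inside both chains change with this exchange. C7-O1 rises to a double bond and S6-C7 drops to a single bond, so the oxygen becomes a carbonyl oxygen on C7 and the sulfur now stands between C7 and C2. C4-C5 rises to a double bond and C5-C2 drops to a single bond, so C4 becomes the terminal methylene carbon and C2 the methylene carbon attached to sulfur. In the product the benzene ring with its nitro group remains on C5 and the methyl group remains on C7. At the saddle point the reacting atoms O1, C7, S6, C2, C5 and C4 form a ring of six atoms, and this ring is a chair, with the atoms lying roughly as in the chair form of cyclohexane.

How far a bond has come means the share that it has made of its change in Wiberg bond order between the path's two ends; energies are electronic, at B3LYP-D3(BJ)/def2-SVP, in the gas phase, counted from the minimum at the reactant end of the path. 28.7 kcal/mol is the barrier, -12.1 kcal/mol the reaction energy. The saddle point has S6-C2 at 2.57 Å (bond order 0.30) and O1-C4 at 1.88 Å (bond order 0.44). There the two forming and breaking bonds have come 40% of their way on the mean; in its class, 205 steps computed alike, the median is 42% and eight of ten lie between 40% and 44%: this step lies at the lower edge of that span, within a point of its end. Cut in two at their median reaction energy, -11.7 kcal/mol, these steps part so: the more downhill half has its saddle points at a median of 41%, the other half at 43%: 2 points apart, the more downhill half the less far along, but step by step the tie is weak (a correlation of +0.47 between reaction energy and progress; under +0.50): in this class the two halves do not part clearly; this step is of the more downhill half. Three classes computed alike, in the order of their median reaction energies, each with that median and with the median of how far the bonds have come at its saddle points: a 1,3-dipolar cycloaddition of a nitrile oxide to a thiocarbonyl group, 72 steps: -35.0 kcal/mol, 23%; this step's class, 205 steps: -11.7 kcal/mol, 42%; a five-centre loss of nitrous acid from a nitroalkane, 46 steps: +17.8 kcal/mol, 61%. Of every 100 steps of this step's class 0 have the bond in S6-C2's place further along at the saddle point, 77 the one in O1-C4's place, and in 23 the two are level or no call can be made; in this step O1-C4 is the further along. On a next step of this step's class allow for 2 points to either side of the class's median: eight of ten or more of its steps lie within that. At the more reliable ωB97M-V/def2-TZVP the median reaction energy for the 1,3-dipolar cycloaddition of a nitrile oxide to a thiocarbonyl group would be about -45 kcal/mol in place of -35.0 kcal/mol.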